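The aldehyde `[O:1]=[CH:6]c1ccccc1Cl` is the same in both reactions: its carbonyl carbon C6 carries an aryl ring with a chlorine on the neighbouring ring carbon, and its oxygen O1 carries no further group. Its partner is a diene. In `[CH2:9]=[CH:4][CH:2]=[CH2:7]` the end carbons C7 and C9 bear only hydrogen; in `[CH2:9]=[CH:4]/[CH:2]=[CH:7]/OC` a methoxy group replaces one hydrogen on C7, and C9 keeps both of its hydrogens. The reactions as drawn are `[CH2:9]=[CH:4][CH:2]=[CH2:7].Clc1ccccc1[CH:6]=[O:1]>>Clc1ccccc1[C@H:6]1[CH2:9][CH:4]=[CH:2][CH2:7][O:1]1` and `CO/[CH:7]=[CH:2]/[CH:4]=[CH2:9].Clc1ccccc1[CH:6]=[O:1]>>CO[C@H:7]1[CH:2]=[CH:4][CH2:9][C@H:6](c2ccccc2Cl)[O:1]1`. In each, C9-C6 forms and C7-O1 forms, closing a six-membered ring. C6-O1 drops to a single bond, C9-C4 and C2-C7 drop to single bonds, and C4-C2 rises to a double bond. The change therefore sits directly on a reacting atom: C7 gains a bond to O1.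

The forecaster reasoned that the aldehyde would take up density from the diene. It reasoned that the methoxy oxygen would push density along the diene toward C9. C9 would then be the most nucleophilic carbon, and it should bond to the electrophilic carbon C6. With two equivalent ends, the plain diene should lack this help. The forecaster expected the methoxy member to have the lower barrier and guessed the size of the gap.

Unless something else is named, an energy here is an electronic energy at ωB97M-V/def2-TZVP on geometries from B3LYP-D3(BJ)/def2-SVP in the gas phase and a barrier is counted from the separated molecules. The blind forecast that the methoxy member would have the lower barrier holds: the barrier in electronic energy above the separated molecules at ωB97M-V/def2-TZVP//B3LYP-D3(BJ)/def2-SVP in the gas phase for the methoxy member, 18.7 kcal/mol, is lower than that for the hydrogen member, 25.3 kcal/mol. As to the size of the gap, the blind forecast of 6.0 kcal/mol for the gap by which the methoxy member would lie below the other, both barriers taken in electronic energy above the separated molecules at ωB97M-V/def2-TZVP//B3LYP-D3(BJ)/def2-SVP in the gas phase, came out 0.6 kcal/mol too small, which counts as a hit. In the calculation, the barrier in electronic energy above the separated molecules at ωB97M-V/def2-TZVP//B3LYP-D3(BJ)/def2-SVP in the gas phase of the methoxy member lies 6.6 kcal/mol below that of the hydrogen member. A second pair of barriers belongs to the geometries' own method: the barrier in electronic energy above the separated molecules at B3LYP-D3(BJ)/def2-SVP in the gas phase for the methoxy member, 14.5 kcal/mol, is lower than that for the hydrogen member, 19.8 kcal/mol.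

The saddle points come next. By bond order is meant the Wiberg bond order in the IAO basis, by charge the IAO charge, at B3LYP-D3(BJ)/def2-SVP. At each transition state the reacting atoms form a ring of six atoms on an exo path. The bond at the substituted carbon is C7-O1, and its partner at the other end of the diene is C9-C6. For the unsubstituted diene, C9-C6 and C7-O1 are about equally far along at the transition state of the hydrogen member. With the methoxy group on C7, C9-C6 is further along than C7-O1 at the transition state of the methoxy member. The evenness of the two bonds is expressed as a synchronicity: the synchronicity at the transition state of the methoxy member, 0.77, is smaller than that at the transition state of the hydrogen member, 0.99. The transition state is central in both members, and the two members are about the same in the mean share of their change in bond order that the two forming bonds have made, the charge on C9 and the charge on C6, all at the transition state. Where the step ends, the reaction energy in electronic energy between the separate, relaxed molecules of the two sides at ωB97M-V/def2-TZVP//B3LYP-D3(BJ)/def2-SVP in the gas phase for the hydrogen member, -26.5 kcal/mol, is higher than that for the methoxy member, -30.5 kcal/mol.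

The two atoms of the C7-O1 bond remain. On the substituted carbon, the charge on C7 at the transition state of the methoxy member, 0.21 e, is more positive than that at the transition state of the hydrogen member, -0.11 e. At the oxygen, the charge on O1 at the transition state of the methoxy member, -0.50 e, is more negative than that at the transition state of the hydrogen member, -0.43 e. Does the charge on O1 go along with the barrier here?

In this pair the lower barrier in electronic energy above the separated molecules at ωB97M-V/def2-TZVP//B3LYP-D3(BJ)/def2-SVP in the gas phase goes with the more negative charge on O1 at the transition state.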